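`[CH:8]#[N+:3][CH2-:7].C[C:9]#[C:6]c1cccnc1>>C[C:9]1=[C:6](c2cccnc2)[CH2:7][N:3]=[CH:8]1`

`C[C:8]#[N+:3][CH2-:7].C[C:9]#[C:6]c1cccnc1>>C[C:8]1=[N:3][CH2:7][C:6](c2cccnc2)=[C:9]1C`

The two reactions drawn here belong to one class: read from left to right, each is a 1,3-dipolar cycloaddition of a nitrile ylide to an alkyne.

The single change sits on C8, the nitrile carbon of the ylide: the hydrogen member has a hydrogen there, the methyl member a methyl group. C8 is a reacting atom: the changed group stands directly on an atom that takes a new bond. The rest of the ylide is shared by both members: N3 carries the positive charge, and C7 is the methylene end with the negative charge. The alkyne partner is the same molecule in both members: C9 carries a methyl group of its own, and C6 carries a pyridine ring, joined through a ring carbon with one carbon between it and the ring nitrogen. In both members two bonds form, C8-C9 and C7-C6, and no bond is drawn as breaking. C9-C6, triple in the alkyne, is drawn double in the product. The carbon-nitrogen triple bond of the ylide is drawn double there too. Each product is a neutral five-membered ring of four carbons and one nitrogen. Its ring methylene is C7, and C8 is the ring carbon double-bonded to nitrogen.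

For either member a barrier is the height above the separated molecules; gaps of 1.0 kcal/mol or less are left uncalled; the geometries come from B3LYP-D3(BJ)/def2-SVP for both kinds of energy, the harmonic frequencies from the same level; the level B3LYP-D3(BJ)/def2-SVP and the gas phase hold for every barrier here; the zero-point-corrected energy is the electronic energy plus the zero-point energy of the harmonic vibrations. The hydrogen member's barrier stands at 7.7 kcal/mol and the methyl member's at 6.1 kcal/mol in electronic energy: the two lie 1.6 kcal/mol apart, and the methyl member has the lower barrier. The barriers in the zero-point-corrected energy are 8.9 kcal/mol for the hydrogen member and 6.8 kcal/mol for the methyl member: the two lie 2.1 kcal/mol apart, and the methyl member has the lower barrier. The hydrogen member's barrier moves by +1.2 kcal/mol from electronic energy to the zero-point-corrected energy, the methyl member's by +0.7 kcal/mol; with its sign, as the methyl member's barrier less the hydrogen member's, the gap reads -1.6 kcal/mol and then -2.1 kcal/mol: a move of 0.5 kcal/mol. Among 136 counted pairs that 153 reactions of the class form, the median size of a barrier's move is 0.9 kcal/mol, that of a gap's move 0.2 kcal/mol; 0.4 kcal/mol or less holds for eight of ten gaps; 99 of the pairs have a gap that is called in electronic energy: in the zero-point-corrected energy the order is kept in 94 of these, turned round in none and too close to call in 5; this pair is one of those counted. When a further pair of the class is taken up, the gap in the zero-point-corrected energy is estimated as the gap in electronic energy, plus or minus 0.4 kcal/mol in eight cases of ten; a barrier by itself moves by 0.9 kcal/mol in the median, at least twice as far as a gap (0.2 kcal/mol); these numbers are on the change of the kind of energy alone, not on how true the harmonic treatment is. The gap of this pair moves by 0.5 kcal/mol, which lies beyond the 0.4 kcal/mol of eight in ten; and the order stands: the lower barrier is the methyl member's in electronic energy and in the zero-point-corrected energy.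

How often such an estimate holds was counted on some computed cases of the class; for further cases it may hold less often.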